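`c1cc[c:3]([O:6]/[CH:7]=[N:8]/c2cccnc2)cc1>>c1cc[c:3]([N:8](c2cccnc2)[CH:7]=[O:6])cc1`

`Fc1ccccc1/[N:8]=[CH:7]/[O:6][c:3]1ccccc1>>Fc1ccccc1[N:8]([CH:7]=[O:6])[c:3]1ccccc1`

The two reactions shown share their class: either one, taken from left to right as drawn, is a Chapman rearrangement.

The 3-pyridyl member and the 2-fluorophenyl member have the same reacting atoms: C3, a carbon of an unsubstituted phenyl ring; O6; C7, which bears one hydrogen; and N8. The left-hand side of each reaction is one molecule in which O6 joins C3 to C7, and C7 is doubly bonded to N8. The right-hand side of each is also one molecule, in which N8 bears three groups: the phenyl ring through C3, a formyl group through C7, and a second ring. In both members, the right-hand side has the new bond C3-N8, and C3-O6 is lost. O6-C7 rises to a double bond, and C7-N8 drops to a single bond. The one group that is changed is the ring on N8: a 3-pyridyl ring in the 3-pyridyl member, a 2-fluorophenyl ring in the 2-fluorophenyl member. On both sides of each reaction, this ring is bonded through one of its carbons directly to N8, an atom whose bonds change. In the 3-pyridyl member, one ring carbon separates the ring nitrogen from that attachment carbon; in the 2-fluorophenyl member, the fluorine stands on the ring carbon next to it.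

Reaction energies are ranked with their signs, the more negative being the lower, and not ranked at 1.0 kcal/mol or less apart; the level B3LYP-D3(BJ)/def2-SVP and the gas phase are common to the four reaction energies; reactants and products keep the structures optimised at B3LYP-D3(BJ)/def2-SVP, where their harmonic frequencies are computed as well; a reaction energy is, for both members, the difference between the reactant and the product, each at its lowest located minimum, left-hand side subtracted from right-hand side; in the free energies the temperature is 298.15 K and each molecule is an ideal gas at 1 atm. For the reaction energy in electronic energy the calculation returns -17.6 kcal/mol for the 3-pyridyl member and -17.3 kcal/mol for the 2-fluorophenyl member; neither is named as the lower, since 0.3 kcal/mol is too close to call. The reaction energies in free energy are -16.7 kcal/mol (the 3-pyridyl member) and -15.5 kcal/mol (the 2-fluorophenyl member): a difference of 1.2 kcal/mol, and the 3-pyridyl member lies lower. The difference, the 2-fluorophenyl member's reaction energy less the 3-pyridyl member's, is itself a reaction energy: that of a formal exchange, the 2-fluorophenyl member's reaction run forwards and the 3-pyridyl member's run backwards. Between electronic energy and free energy the shifts in reaction energy are +0.9 kcal/mol for the 3-pyridyl member, +1.8 kcal/mol for the 2-fluorophenyl member; the difference was +0.3 kcal/mol and becomes +1.2 kcal/mol: a change of 0.9 kcal/mol. Within the class (178 counted pairs from 132 reactions), this change of the kind of energy shifts a reaction energy by 1.0 kcal/mol and the difference within a pair by 0.5 kcal/mol, median sizes; in eight pairs out of ten the difference changes by at most 0.9 kcal/mol; of 67 pairs with a lower member in electronic energy, that member is still the lower in free energy in 55, the other one in none, and the call is too close in 12; this pair was itself counted. For one more pair from the class, no correction is applied: the difference in electronic energy is taken over in free energy, and eight times out of ten that misses by 0.9 kcal/mol or less; the lower member stays the lower in 55 of 67 pairs that can be ranked; single reaction energies are shifted at least twice as much, 1.0 kcal/mol against 0.5 kcal/mol in the median; the counts compare one setting with the other and give no verdict on the harmonic treatment. The rule, applied to this pair, misses by 0.9 kcal/mol, within the 0.9 kcal/mol allowed; and a ranking is possible in free energy (the 3-pyridyl member lower) but not in electronic energy.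

How often such an estimate holds was counted on some computed cases of the class; for further cases it may hold less often.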